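The question: for `CC(C)=[C:6](O)/[C:2](=[CH:7]\N)[NH2:5]>>CC(C)=[C:6](O)[CH:7](N)[C-:2]=[NH2+:5]`, how high is the barrier and what does the transition state look like?

The forecaster could see the two structures and the list of bonds that change. It could see no number of the calculation. In the drawn reactant, C2 carries the amino group with N5 and a double bond to C7, and C7 carries a second amino group. C6 is bonded to C2, bears a hydroxy group and has a double bond to a carbon with two methyl groups. In the drawn product, C6 sits on C7 and the C2-N5 unit has a formal negative charge on C2 and a formal positive charge on N5. So C6-C7 forms and C6-C2 breaks, while C2-N5 rises to a double bond and C2-C7 drops to a single bond.

The forecaster reasoned that this product would be a high-energy species beside the conjugated reactant. It expected the step to be strongly uphill, and it thought the barrier would climb with it. The forecaster pictured C6 bridging C2 and C7 in a three-membered arrangement. Such a shift should be difficult because the migrating carbon would have to move with the pi system disrupted. The forecaster thought that the amino group on C2 should help by holding the negative charge (a mistaken premise, since that group is a pi donor and takes the formal positive charge), and that the hydroxy group on C6 might lower the cost somewhat. The amino group on C7 should partly disfavor attack there. The forecaster concluded that the barrier would be that of a forbidden-looking carbon shift ending in an unstable product. With the product so high, the transition state should resemble it. The forecaster expected C6-C2 to be already long, and it expected C6-C7 to be somewhat shorter and largely made. It concluded that the geometry would be late rather than central.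

Now to the calculation: barriers are counted from the minimum at the reactant end of the path; unless something else is named they are given in electronic energy, in the gas phase, at ωB97M-V/def2-TZVP//B3LYP-D3(BJ)/def2-SVP. The calculation assigns the step a 31.2 kcal/mol reaction energy in electronic energy between the minima at the two ends of the path at ωB97M-V/def2-TZVP//B3LYP-D3(BJ)/def2-SVP in the gas phase. For the barrier itself, the barrier in electronic energy above the minimum at the reactant end of the path in the gas phase, always with the saddle point and the minima on both sides as optimised at B3LYP-D3(BJ)/def2-SVP, comes to 56.7 kcal/mol at B3LYP-D3(BJ)/def2-SVP, 56.9 kcal/mol at M06-2X/def2-TZVP and 56.6 kcal/mol at ωB97M-V/def2-TZVP. The blind forecast of 58.0 kcal/mol for the barrier in electronic energy above the minimum at the reactant end of the path at ωB97M-V/def2-TZVP//B3LYP-D3(BJ)/def2-SVP in the gas phase came out 1.4 kcal/mol too high, which counts as a hit.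

Take the new bond. The optimised path has C6-C7 measuring 1.52 Å at the product end of the path and C6-C7 measuring 1.72 Å at the transition state. The forecast of 1.85 Å for C6-C7 came out 0.13 Å too long, which counts as a hit.

Then the bond being given up. Its computed values are C6-C2 measuring 1.48 Å at the reactant end of the path and C6-C2 measuring 1.65 Å at the transition state. The forecast of 2.00 Å for C6-C2 came out 0.35 Å too long.

How far have the bonds come? By bond order is meant the Wiberg bond order in the IAO basis, by charge the IAO charge, at B3LYP-D3(BJ)/def2-SVP. The two bonds on C6 carry a C6-C7 bond order of 0.59 at the transition state and a C6-C2 bond order of 0.67. Beside them stand a C2-N5 bond order of 1.21 and a C2-C7 bond order of 1.16. In terms of progress, C6-C7 has made 61% of its change in bond order, and C6-C2 has made 36% of its change in bond order. At the transition state, C6-C2 is less advanced than C6-C7. The calculation scores the pair with a synchronicity of 0.74 at the transition state. Along the path the bonds change in one stage. The two forming and breaking bonds have made 48% of their change in bond order on average at the transition state. The blind forecast that the transition state would be late does not hold: this is a central transition state.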